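When I get a drawing like this, I look first at what sits on each atom that has to react. The sulfine is `C1CC1/[CH:5]=[S+:3]/[O-:8]`: C5 carries a cyclopropyl ring and one hydrogen and is double-bonded to S3, and S3 also holds O8, with a formal plus on sulfur and a formal minus on oxygen. The alkyne is `C[C:4]#[C:9]Br`: C4 carries a methyl group, C9 carries a bromine, and the triple bond runs between the two. The product as drawn is `C[C:4]1=[C:9](Br)[O:8][S:3][C@H:5]1C1CC1`.

As drawn, from left to right, this step is a 1,3-dipolar cycloaddition of a sulfine (a thiocarbonyl oxide) to an alkyne.

Two bonds form, C5-C4 and O8-C9. That joins the carbon with the methyl group to the carbon with the cyclopropyl ring, and it puts the oxygen on the carbon with the bromine. The ring in the product has five atoms: C4, C9, O8, S3 and C5. C5-S3 is drawn double on the reactant side and single on the product side. C4-C9 is drawn triple on the reactant side and double on the product side. The formal charges on S3 and O8 are gone from the product as drawn. The cyclopropyl ring, the methyl group and the bromine stay on C5, C4 and C9, and C5 is a stereocentre in the product.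

What I want from the calculation is the height of the climb and the place on the path where its top lies. For all that comes, the level is B3LYP-D3(BJ)/def2-SVP in the gas phase and the energies are given in electronic energy, unless something else is named; a barrier is counted from the complex of the two partners. Also, bond orders are Wiberg bond orders in the IAO basis.

The atoms to watch are C5, C4, O8 and C9: at 2% of the stretch of the path in which the bonds change the electronic energy at B3LYP-D3(BJ)/def2-SVP in the gas phase is 13.0 kcal/mol above the complex of the two partners, with C5-C4 at 2.66 Å (bond order 0.06), O8-C9 at 2.50 Å (0.07).

Where does the transition state lie? The transition state lies at 35% of the stretch of the path in which the bonds change.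

How high is that point? The climb comes out as a barrier of 20.0 kcal/mol in electronic energy above the complex of the two partners at B3LYP-D3(BJ)/def2-SVP in the gas phase, next to a barrier of 27.3 kcal/mol in electronic energy above the complex of the two partners at ωB97M-V/def2-TZVP//B3LYP-D3(BJ)/def2-SVP in the gas phase.

How far have the bond changes come at that point? Judged by how far the bond changes have come, the transition state is early. The path runs in one stage.

Now look at C5-C4 and O8-C9 once again: at 96% of the stretch of the path in which the bonds change the electronic energy at B3LYP-D3(BJ)/def2-SVP in the gas phase is 35.0 kcal/mol below the complex of the two partners, with C5-C4 at 1.69 Å (bond order 0.91), O8-C9 at 1.42 Å (1.00).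

At 96% of that stretch the path is not yet at its end: the energy there lies 24.7 kcal/mol above the minimum at the product end of the path. The calculation gives a reaction energy of -59.7 kcal/mol in electronic energy between the minima at the two ends of the path at B3LYP-D3(BJ)/def2-SVP in the gas phase. Oxidised sulfur needs a larger basis than def2-SVP. With the geometries unchanged, a better level, ωB97M-V/def2-TZVP, gives this step a reaction energy of -51.6 kcal/mol.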